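Question: by which of two approaches, exo or endo, does the cycloaddition `F[C:2]([CH:8]=[CH2:3])=[CH2:1].O=C1NC(=O)[CH:7]=[CH:6]1>>O=C1NC(=O)[C@@H:7]2[CH2:1][C:2](F)=[CH:8][CH2:3][C@H:6]12` have its transition state at which height, and what sets the two saddle points apart?

Start with the drawn structures. The diene `F[C:2]([CH:8]=[CH2:3])=[CH2:1]` is a chain of four carbons, C1, C2, C8 and C3. Its two ends, C1 and C3, are methylene groups. The inner carbon C2 bears a fluorine atom, and the other inner carbon, C8, bears only hydrogen. The partner `O=C1NC(=O)[CH:7]=[CH:6]1` is a ring of five atoms in which C6 and C7 share a double bond; each of these two carbons is joined to a carbonyl group, and the two carbonyl groups are bridged by a nitrogen that bears hydrogen. Two bonds form: C3-C6 closes and C1-C7 closes. Around them, C3-C8 drops to a single bond, C2-C1 drops to a single bond, C6-C7 drops to a single bond, and C8-C2 rises to a double bond. The product `O=C1NC(=O)[C@@H:7]2[CH2:1][C:2](F)=[CH:8][CH2:3][C@H:6]12` is drawn alike for both approaches, a new carbocycle fused to the imide ring along C6-C7. The fork therefore lies in the shape of the saddle point alone. In each case the reacting atoms form a ring of six atoms there, and the two paths go by the names exo and endo.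

What would one expect from the structures? The forecaster reasoned that the two carbonyl groups could interact weakly with the inner carbons of the diene in the endo arrangement. It reasoned that an electrostatic attraction between the carbonyl groups and the diene would add to this. The forecaster thought that repulsion between the fluorine and the carbonyl oxygens would take something away from that advantage, but that it would leave part of it standing. The forecaster expected that the endo path would have the lower barrier, and that the gap would be somewhat reduced by the fluorine.

For the energies a convention is needed: what follows is electronic energy at ωB97M-V/def2-TZVP on geometries from B3LYP-D3(BJ)/def2-SVP in the gas phase wherever nothing else is named, with each barrier counted from the separated molecules. On the question of which barrier lies where, the blind forecast that the endo path would have the lower barrier holds: the barrier in electronic energy above the separated molecules at ωB97M-V/def2-TZVP//B3LYP-D3(BJ)/def2-SVP in the gas phase on the exo path, 16.3 kcal/mol, is higher than that on the endo path, 14.1 kcal/mol. As for the size of the difference, the blind forecast of 1.7 kcal/mol for the gap by which the endo path would lie below the other, both barriers taken in electronic energy above the separated molecules at ωB97M-V/def2-TZVP//B3LYP-D3(BJ)/def2-SVP in the gas phase, came out 0.5 kcal/mol too small, which counts as a hit.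

Now the geometry of the saddle points, beginning with the exo path. In the optimised structure, C3-C6 at the exo transition state, 2.30 Å, is longer than C1-C7, 2.26 Å. To judge how far the bonds have come, a measure is needed: the bond orders are of Wiberg's kind, in the IAO basis, at B3LYP-D3(BJ)/def2-SVP. By that measure, C1-C7 and C3-C6 are about equally far along at the exo transition state. Turning to the endo path, C1-C7 and C3-C6 are about equally far along at the endo transition state. On the position along the path, the transition state is early in both paths. Set side by side, the two paths are about the same in the C3-C6 distance, the C1-C7 distance, the mean share of their change in bond order that the two forming bonds have made and the synchronicity, all at the transition state.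

What differs is found in the energies. For the product side, the reaction energy in electronic energy between the separate, relaxed molecules of the two sides at ωB97M-V/def2-TZVP//B3LYP-D3(BJ)/def2-SVP in the gas phase on the endo path, -49.2 kcal/mol, is lower than that on the exo path, -47.3 kcal/mol. At the level of the geometries themselves, the barrier in electronic energy above the separated molecules at B3LYP-D3(BJ)/def2-SVP in the gas phase on the exo path, 10.0 kcal/mol, is higher than that on the endo path, 7.5 kcal/mol.

That leaves the answer to the question asked. In the calculation, the barrier in electronic energy above the separated molecules at ωB97M-V/def2-TZVP//B3LYP-D3(BJ)/def2-SVP in the gas phase of the exo path lies 2.2 kcal/mol above that of the endo path, and the endo path is favoured over the exo path, of the paths computed.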